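Let us hold the bonds that have to be made and broken up against the drawing, `COC(C)(C)C[CH2:8][CH2:1][NH2:5]>>[NH2+:5]=[CH-:1].COC(C)(C)C[CH3:8]`. C8-H1 forms, C1-H1 breaks, C1-C8 breaks, and C1-N5 rises to a double bond.

We read the left side atom by atom. C1 carries N5 and two hydrogens, and one of those hydrogens is H1. C8 is the methylene next to C1. Its other neighbour is another methylene, and that one leads to a carbon bearing a methoxy group and two methyl groups. So H1 starts on C1 and ends on C8, which becomes a methyl end.

On the right we have two species where the left had one. The small one holds only C1 and N5 as heavy atoms, with one hydrogen on C1 and two on N5. It carries a formal plus charge on N5 and a formal minus charge on C1. The other species keeps the methoxy group and the whole carbon chain from C8 onward, and it has no formal charge.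

At the saddle point, C1, C8 and H1 form a three-membered ring, and C1-N5 lies outside that ring.

The saddle point and the minima on both sides are optimised at B3LYP-D3(BJ)/def2-SVP, and every other level is a single point on those geometries. That leaves us with open questions. How high is the barrier at the geometry's own level? What does the reaction energy come to there? And how far does each number differ from one level to the next?

The level is B3LYP-D3(BJ)/def2-SVP in the gas phase and the energies are given in electronic energy, unless something else is named; a barrier is counted from the minimum at the reactant end of the path. For this step the calculation finds a 73.6 kcal/mol barrier in electronic energy above the minimum at the reactant end of the path at B3LYP-D3(BJ)/def2-SVP in the gas phase. The two ends of the step are separated by a reaction energy of 52.0 kcal/mol in electronic energy between the minima at the two ends of the path at B3LYP-D3(BJ)/def2-SVP in the gas phase.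

We move on down the board. What stands there next, on these same geometries? Here we write down a 73.9 kcal/mol barrier in electronic energy above the minimum at the reactant end of the path at B3LYP/def2-SVP//B3LYP-D3(BJ)/def2-SVP in the gas phase. Beside that goes a reaction energy of 49.7 kcal/mol in electronic energy between the minima at the two ends of the path at B3LYP/def2-SVP//B3LYP-D3(BJ)/def2-SVP in the gas phase. Going from B3LYP-D3(BJ)/def2-SVP to B3LYP/def2-SVP//B3LYP-D3(BJ)/def2-SVP, in electronic energy in the gas phase, moves the barrier, counted from the minimum at the reactant end of the path, by 0.3 kcal/mol, which counts as about the same.

Two lines remain on the board. What stands on the next one? On the same geometries we find a 79.8 kcal/mol barrier in electronic energy above the minimum at the reactant end of the path at M06-2X/def2-TZVP//B3LYP-D3(BJ)/def2-SVP in the gas phase. Next to it we note a reaction energy of 51.9 kcal/mol in electronic energy between the minima at the two ends of the path at M06-2X/def2-TZVP//B3LYP-D3(BJ)/def2-SVP in the gas phase. Going from B3LYP-D3(BJ)/def2-SVP to M06-2X/def2-TZVP//B3LYP-D3(BJ)/def2-SVP, in electronic energy in the gas phase, raises the barrier, counted from the minimum at the reactant end of the path, by 6.2 kcal/mol.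

That brings us to the final line, and we ask the same two questions. On those geometries we arrive at a 79.7 kcal/mol barrier in electronic energy above the minimum at the reactant end of the path at ωB97M-V/def2-TZVP//B3LYP-D3(BJ)/def2-SVP in the gas phase. For the two ends of the path we have a reaction energy of 50.3 kcal/mol in electronic energy between the minima at the two ends of the path at ωB97M-V/def2-TZVP//B3LYP-D3(BJ)/def2-SVP in the gas phase. Going from B3LYP-D3(BJ)/def2-SVP to ωB97M-V/def2-TZVP//B3LYP-D3(BJ)/def2-SVP, in electronic energy in the gas phase, raises the barrier, counted from the minimum at the reactant end of the path, by 6.1 kcal/mol.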